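In `Br[c:9]1o[cH:3][cH:8][cH:5]1.O=C[C:4](Cl)=[CH2:2]>>O=C[C@:4]1(Cl)[C@:9]2(Br)O[C@@H:3]([CH:8]=[CH:5]2)[CH2:2]1`, a bromine sits on C9 of the furan ring, right beside the ring oxygen, while C3 on the other side of that oxygen carries hydrogen. On the second partner, C4 bears a chlorine and the aldehyde group, and C2 is a methylene end. The step drawn here, read from left to right, is a Diels-Alder reaction. Two new bonds form, C9-C4 and C3-C2. C4-C2, C9-C5 and C8-C3 each drop to a single bond, and C5-C8 rises to a double bond. In the product the oxygen bridges C9 and C3. The path treated here is the exo one with the aldehyde s-cis.

The forecaster reasoned that the aldehyde on C4 would polarize the alkene. It reasoned that the chlorine would lower the empty orbital further. The bromine on C9 should alter the reactivity of the ring only modestly. The forecaster expected the substitution at both ends of C9-C4 to push the barrier up. For the energy of the whole step, the forecaster reasoned that two sigma bonds gained for two pi bonds should outweigh what the furan ring gives up. It expected a downhill step. The forecaster expected bromine, chlorine and the aldehyde on neighbouring carbons to reduce that gain.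

How high is the climb? Barriers are counted from the separated molecules; unless something else is named they are given in electronic energy, in the gas phase, at ωB97M-V/def2-TZVP//B3LYP-D3(BJ)/def2-SVP. The step has a barrier in electronic energy above the separated molecules at ωB97M-V/def2-TZVP//B3LYP-D3(BJ)/def2-SVP in the gas phase that comes to 18.0 kcal/mol. As for the height of the climb, the blind forecast of 17.0 kcal/mol for the barrier in electronic energy above the separated molecules at ωB97M-V/def2-TZVP//B3LYP-D3(BJ)/def2-SVP in the gas phase lies 1.0 kcal/mol under the calculated value and counts as a hit.

A barrier is a difference, and its value depends on its zero. There is a second zero to count from. Taken from there, the step has a barrier in electronic energy above the complex of the two partners at ωB97M-V/def2-TZVP//B3LYP-D3(BJ)/def2-SVP in the gas phase that comes to 22.7 kcal/mol. The level of the geometries has a gap of its own between the two zeros. Counted from the complex of the two partners the barrier in electronic energy at B3LYP-D3(BJ)/def2-SVP in the gas phase is 6.9 kcal/mol higher than counted from the separated molecules. The depth of the complex is no sharp number here: in a double-zeta basis close partners borrow each other's basis functions, and that lowers both the complex and the transition state by a few kcal/mol against the separated molecules.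

Other levels can be applied to the same geometries. The barrier in electronic energy above the separated molecules in the gas phase, always with the saddle point and the minima on both sides as optimised at B3LYP-D3(BJ)/def2-SVP, comes to 11.2 kcal/mol at B3LYP-D3(BJ)/def2-SVP, 8.4 kcal/mol at PBE0-D3(BJ)/def2-SVP, 10.9 kcal/mol at PBE0-D3(BJ)/def2-TZVP and 18.0 kcal/mol at ωB97M-V/def2-TZVP. The shifts against the level of the geometries come next. Set against B3LYP-D3(BJ)/def2-SVP, PBE0-D3(BJ)/def2-SVP//B3LYP-D3(BJ)/def2-SVP lowers the barrier, counted from the separated molecules, by 2.7 kcal/mol, both in electronic energy in the gas phase. Set against B3LYP-D3(BJ)/def2-SVP, PBE0-D3(BJ)/def2-TZVP//B3LYP-D3(BJ)/def2-SVP moves the barrier, counted from the separated molecules, by 0.3 kcal/mol, which counts as about the same, both in electronic energy in the gas phase.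

The medium is the last thing varied here. Going from the gas phase to a conductor-like polarizable continuum model of toluene at B3LYP-D3(BJ)/def2-SVP, in electronic energy, lowers the barrier, counted from the separated molecules, by 1.4 kcal/mol. Going from the gas phase to the SMD (solvation model based on density) continuum model of toluene at B3LYP-D3(BJ)/def2-SVP, in electronic energy, lowers the barrier, counted from the separated molecules, by 1.4 kcal/mol. Going from the gas phase to a conductor-like polarizable continuum model of acetonitrile at B3LYP-D3(BJ)/def2-SVP, in electronic energy, lowers the barrier, counted from the separated molecules, by 2.9 kcal/mol. Going from the gas phase to the SMD (solvation model based on density) continuum model of acetonitrile at B3LYP-D3(BJ)/def2-SVP, in electronic energy, lowers the barrier, counted from the separated molecules, by 3.2 kcal/mol.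

What remains is where the step leads. The balance of the two sides comes out as a -15.8 kcal/mol reaction energy in electronic energy between the separate, relaxed molecules of the two sides at ωB97M-V/def2-TZVP//B3LYP-D3(BJ)/def2-SVP in the gas phase. The blind forecast of -14.0 kcal/mol for the reaction energy in electronic energy between the separate, relaxed molecules of the two sides at ωB97M-V/def2-TZVP//B3LYP-D3(BJ)/def2-SVP in the gas phase lies 1.8 kcal/mol over the calculated value and counts as a hit. Along the path itself the calculation has a -11.1 kcal/mol reaction energy in electronic energy between the minima at the two ends of the path at ωB97M-V/def2-TZVP//B3LYP-D3(BJ)/def2-SVP in the gas phase. The level of the geometries gives a -4.5 kcal/mol reaction energy in electronic energy between the minima at the two ends of the path at B3LYP-D3(BJ)/def2-SVP in the gas phase.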